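`F/[CH:6]=[CH:7]/[O:2][CH2:4][C:3]#[CH:9]`

You have one bond to make and one to break here: C6-C9 forms and O2-C4 breaks. Take the reactant, `F/[CH:6]=[CH:7]/[O:2][CH2:4][C:3]#[CH:9]`. C6 carries the fluorine and is double-bonded to C7, C7 holds O2, O2 is joined to C4, C4 is joined to C3, and C3 is triple-bonded to C9. What happens to the bonds in between? C7-O2 rises to a double bond, C4-C3 rises to a double bond and C6-C7 drops to a single bond, while C3-C9 is drawn triple in the reactant and double in the product. And where do you end up? At `F[C@@H:6]([CH:9]=[C:3]=[CH2:4])[CH:7]=[O:2]`, an aldehyde that carries an allene chain on C6. At the saddle point the reacting atoms form a ring of six atoms.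

Where was that saddle point found? At B3LYP-D3(BJ)/def2-SVP, in gas phase, along with the minima on both sides, and each further level you meet today is a single point on those geometries. Two questions are open. How high is the barrier, and how far does its number differ from level to level?

What follows is electronic energy at B3LYP-D3(BJ)/def2-SVP in the gas phase wherever nothing else is named, with each barrier counted from the reactant at its lowest located minimum. The climb from reactant to saddle point comes out as a 24.1 kcal/mol barrier in electronic energy above the reactant at its lowest located minimum at B3LYP-D3(BJ)/def2-SVP in the gas phase. For the whole step the calculation has a -26.6 kcal/mol reaction energy in electronic energy between the separate, relaxed molecules of the two sides at B3LYP-D3(BJ)/def2-SVP in the gas phase.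

Now take the other levels one at a time, beginning with a change of basis set alone. What does B3LYP-D3(BJ)/6-31G(d) give you? You get a 21.3 kcal/mol barrier in electronic energy above the reactant at its lowest located minimum at B3LYP-D3(BJ)/6-31G(d)//B3LYP-D3(BJ)/def2-SVP in the gas phase, and for the whole step a -28.6 kcal/mol reaction energy in electronic energy between the separate, relaxed molecules of the two sides at B3LYP-D3(BJ)/6-31G(d)//B3LYP-D3(BJ)/def2-SVP in the gas phase. Set against B3LYP-D3(BJ)/def2-SVP, B3LYP-D3(BJ)/6-31G(d)//B3LYP-D3(BJ)/def2-SVP lowers the barrier, counted from the reactant at its lowest located minimum, by 2.8 kcal/mol, both in electronic energy in the gas phase.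

Next, change both the functional and the basis set, at PBE0-D3(BJ)/def2-TZVP. This single point has a 24.2 kcal/mol barrier in electronic energy above the reactant at its lowest located minimum at PBE0-D3(BJ)/def2-TZVP//B3LYP-D3(BJ)/def2-SVP in the gas phase. The whole step comes to a -27.0 kcal/mol reaction energy in electronic energy between the separate, relaxed molecules of the two sides at PBE0-D3(BJ)/def2-TZVP//B3LYP-D3(BJ)/def2-SVP in the gas phase. Set against B3LYP-D3(BJ)/def2-SVP, PBE0-D3(BJ)/def2-TZVP//B3LYP-D3(BJ)/def2-SVP moves the barrier, counted from the reactant at its lowest located minimum, by 0.1 kcal/mol, which counts as about the same, both in electronic energy in the gas phase.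

One level remains, with the basis set of the optimisation and a different functional. Here you find a 29.9 kcal/mol barrier in electronic energy above the reactant at its lowest located minimum at ωB97X-D/def2-SVP//B3LYP-D3(BJ)/def2-SVP in the gas phase. For the whole step you find a -26.8 kcal/mol reaction energy in electronic energy between the separate, relaxed molecules of the two sides at ωB97X-D/def2-SVP//B3LYP-D3(BJ)/def2-SVP in the gas phase. Set against B3LYP-D3(BJ)/def2-SVP, ωB97X-D/def2-SVP//B3LYP-D3(BJ)/def2-SVP raises the barrier, counted from the reactant at its lowest located minimum, by 5.8 kcal/mol, both in electronic energy in the gas phase.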